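Student: What happens to the atoms when these two molecules join into one ring, and how high is the barrier on the way?

Tutor: Let us begin at the reactant end, with both molecules exactly as drawn, and read the whole step off the structures: `C/[CH:5]=[N+:8](/C)[O-:2].CCC[C:4](C)=[CH2:7]>>CCC[C@:4]1(C)[C@H:5](C)[N:8](C)[O:2][CH2:7]1`. One partner is `C/[CH:5]=[N+:8](/C)[O-:2]`. Its C5 carries a methyl group and a hydrogen and is joined by a double bond to N8, which carries a second methyl group and a formal positive charge; N8 is also bonded to O2, which carries a formal negative charge. The other partner is `CCC[C:4](C)=[CH2:7]`. Here C4 carries a methyl group and a propyl chain, and a double bond ties it to C7, a methylene end. The product is `CCC[C@:4]1(C)[C@H:5](C)[N:8](C)[O:2][CH2:7]1`, with a ring of five atoms: C4, C5, N8, O2 and C7. It has stereocentres at C4 and C5, and both formal charges are gone.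

The step drawn here, read from left to right, is a 1,3-dipolar cycloaddition of a nitrone to an alkene.

Compare the two sides and you can see what has to happen. C5-C4 forms and O2-C7 forms, so two new bonds close the ring. C5-N8 drops to a single bond, and C4-C7 drops to a single bond. The calculation follows an endo transition state, in which the reacting atoms form a ring of five, and the reference group for that word is the methyl group on C4.

Two conventions come in here: unless the sentence names something else, read every energy as electronic energy at B3LYP-D3(BJ)/def2-SVP in the gas phase and every barrier as measured from the complex of the two partners. In the same way, by bond order is meant the Wiberg bond order in the IAO basis, by charge the IAO charge.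

Now follow the pair C5 and C4 and the pair O2 and C7 along the path: at 23% of the stretch of the path in which the bonds change, the electronic energy at B3LYP-D3(BJ)/def2-SVP in the gas phase is 14.7 kcal/mol above the complex of the two partners, with C5-C4 at 2.53 Å (bond order 0.12), O2-C7 at 2.33 Å (0.14).

Where does the transition state lie? The transition state lies at 50% of the stretch of the path in which the bonds change.

How high is it? The calculation gives a 21.1 kcal/mol barrier at B3LYP-D3(BJ)/def2-SVP in the gas phase, in electronic energy, above the complex of the two partners. Beside that figure stands a 25.8 kcal/mol barrier at ωB97M-V/def2-TZVP//B3LYP-D3(BJ)/def2-SVP in the gas phase, in electronic energy, above the complex of the two partners.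

Is that transition state early, central or late? Early or late is judged here by the bond orders: on average the two forming bonds have come 41% of their way at the transition state (early under 40%, late over 60%), which makes it central; the place on the way, in per cent of the stretch, is a second measure. The path has a single stage.

Beyond the transition state, keep your eye on C5-C4 and O2-C7 again: at 96% of the stretch of the path in which the bonds change, the electronic energy at B3LYP-D3(BJ)/def2-SVP in the gas phase is 6.0 kcal/mol below the complex of the two partners, with C5-C4 at 1.70 Å (bond order 0.89), O2-C7 at 1.58 Å (0.88). The path goes on beyond the point at 96% of that stretch: the energy there is still 10.4 kcal/mol above the minimum at the product end of the path. In the calculation, the step has a -16.4 kcal/mol reaction energy at B3LYP-D3(BJ)/def2-SVP in the gas phase, in electronic energy, between the minima at the two ends of the path.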